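Note to self, start with what hangs on the reacting atoms in `C=[CH:9][N:8](N)/[C:1](N)=[N:4]/C>>C=[CH:9][N:4](C)/[C:1](N)=[N:8]/N`: a vinyl group and an amino group on N8, a methyl group on N4, and a second amino group on C1. What changes in this step is this: a carbon-nitrogen bond forms, a carbon-nitrogen bond breaks, a carbon-nitrogen single bond becomes a double bond and a carbon-nitrogen double bond becomes a single bond; the class of this step holds steps that start from one molecule, taken from a public data set and computed anew, that share one pattern of such changes with it. The class takes in which changing bonds share an atom and leaves out all else in a structure; in size the members go up to 9 non-hydrogen atoms.

The reactant is a single open-chain molecule. C1 is the hub: it carries three nitrogens, with N8 and the amino nitrogen on single bonds and N4 on a double bond. N8 has three neighbours: C1, the amino nitrogen and C9. C9 is the nitrogen-bearing end of the vinyl group, and a methylene carbon is the other end. N4 has two neighbours, C1 and the methyl carbon.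

Now the changes by label. The new bond C9-N4 forms and N8-C9 breaks. N8-C1 rises to a double bond, and C1-N4 drops to a single bond. At the saddle point the reacting atoms C9, N8, C1 and N4 form a ring of four atoms. New in the product: N4 bears the vinyl group beside its methyl group, and N8 bears its amino group and a double bond to C1.

Both barriers count from the minimum at the reactant end of the path, at B3LYP-D3(BJ)/def2-SVP in the gas phase, with geometries and harmonic frequencies of that level; in this class one molecule passes through the saddle point. No vibration is ever at rest; what all of them keep at absolute zero is the zero-point energy, and its change enters the barrier. A correction of -2.1 kcal/mol leads from this step's barrier of 56.1 kcal/mol in electronic energy to 54.0 kcal/mol with zero-point energy. 76 steps counted for the class: a median correction of -2.2 kcal/mol, four in five between -3.1 kcal/mol and -1.5 kcal/mol; this step's correction lies inside that range. With only the electronic barrier of a further step in hand: take off 2.2 kcal/mol, keep 0.9 kcal/mol as margin; at least four of five counted steps lay inside. For this step the median correction gives 53.9 kcal/mol, the computed barrier 54.0 kcal/mol: a gap of 0.1 kcal/mol, inside the margin.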